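The forecaster's first thought starts from the pair we now write on the board: `CC(=O)[C:8]#[N+:7][O-:9].C[C:6](C)=[CH:4]C(=O)C(F)(F)F>>CC(=O)[C:8]1=[N:7][O:9][C@H:4](C(=O)C(F)(F)F)[C:6]1(C)C`.

The step drawn here, read from left to right, is a 1,3-dipolar cycloaddition of a nitrile oxide to an alkene. Partner A is `CC(=O)[C:8]#[N+:7][O-:9]`, which bears N7, C8 and O9, and partner B is `C[C:6](C)=[CH:4]C(=O)C(F)(F)F`, which bears C4 and C6.

The forecaster's first thought was that the acetyl group on C8 should make the dipole electron-poor, and that the trifluoromethyl ketone on C4 should make the alkene electron-poor as well. The forecaster expected a poor donor-acceptor match and a barrier raised above that of a plain alkene. The two methyl groups on C6 should add to that cost, since C6 would end up a quaternary center with C8 coming in on it. The forecaster mistook C8 for the natural nucleophilic end of the dipole, which in a nitrile oxide is the oxygen, and reasoned that C6 is the natural electrophilic site of the enone. On that reasoning the C8-C6 contact should lead, and C8-C6 should be the shorter of the two forming bonds, though the methyl groups would keep it from tightening much. The forecaster reasoned that the mismatch and the methyl groups together would set the height of the barrier above the complex of the two partners. The forecaster expected both forming bonds to be still long at the saddle point and the ring to be still open. The forecaster concluded that the transition state would be central, neither clearly early nor late.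

Now we turn to the calculation. On the board the product has C8 joined to C6 and O9 joined to C4, so a five-membered ring closes. C6-C4 drops to a single bond and C8-N7 drops to a double bond.

How far apart are the reacting atoms at the saddle point? Taking the carbon-carbon contact, the optimised structure has a C8-C6 distance of 2.12 Å at the transition state. The forecast of 2.25 Å for C8-C6 turned out 0.13 Å too long, which counts as a hit. Across the ring we read an O9-C4 distance of 2.41 Å. The forecast of 2.38 Å for O9-C4 turned out 0.03 Å too short, which counts as a hit. For scale, the closed ring of the product has a C8-C6 distance of 1.52 Å at the product end of the path and an O9-C4 distance of 1.44 Å.

Lengths give us the frame, so let us write up the bond orders beside them. The charges are IAO charges and the bond orders are of Wiberg's kind, in the IAO basis, at B3LYP-D3(BJ)/def2-SVP. The new contacts appear as C8-C6 with a bond order of 0.35 at the transition state and O9-C4 with a bond order of 0.18. On the other side of the ledger stand C8-N7 with a bond order of 1.98, C6-C4 with a bond order of 1.46 and N7-O9 with a bond order of 1.48.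

How far has each forming bond come? C8-C6 stands at 37% of its change in bond order, and O9-C4 stands at 19% of its change in bond order. The two forming bonds have made 28% of their change in bond order on average. The saddle point carries a synchronicity of 0.69 at the transition state. Along the path O9-C4 lags behind C8-C6. The path has a single stage. The blind forecast that the transition state would be central does not hold: this is an early transition state.

What does it cost to reach this geometry? Here we need energies, and here the level is ωB97M-V/def2-TZVP//B3LYP-D3(BJ)/def2-SVP in the gas phase, energies are told in electronic energy and a barrier is measured from the complex of the two partners, save where something else is named. Pulling the partners into their saddle-point shapes has its price: the electronic distortion energy of partner B at B3LYP-D3(BJ)/def2-SVP in the gas phase, 7.8 kcal/mol, is smaller than that of partner A, 19.7 kcal/mol. Against that price stands an electronic interaction energy of -20.6 kcal/mol between the two distorted partners at the transition state at B3LYP-D3(BJ)/def2-SVP in the gas phase.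

On the climb itself, the calculation gives a 15.3 kcal/mol barrier in electronic energy above the complex of the two partners at B3LYP-D3(BJ)/def2-SVP in the gas phase. From the other starting point we have a 6.8 kcal/mol barrier in electronic energy above the separated molecules at B3LYP-D3(BJ)/def2-SVP in the gas phase. One caution: in a basis of this size each partner borrows the other's basis functions once the two are close, which lowers the complex and the transition state by a few kcal/mol against the separated molecules (basis-set superposition).

Let us put a medium around the molecules. Going from the gas phase to a conductor-like polarizable continuum model of toluene at B3LYP-D3(BJ)/def2-SVP, in electronic energy, raises the barrier, counted from the separated molecules, by 1.1 kcal/mol. Going from the gas phase to a conductor-like polarizable continuum model of acetonitrile at B3LYP-D3(BJ)/def2-SVP, in electronic energy, raises the barrier, counted from the separated molecules, by 2.0 kcal/mol.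

Where does the path end? It closes with a reaction energy that comes to -39.4 kcal/mol in electronic energy between the minima at the two ends of the path at ωB97M-V/def2-TZVP//B3LYP-D3(BJ)/def2-SVP in the gas phase.

Back to the height of the barrier: level after level on the same structures (the saddle point and the minima on both sides, from B3LYP-D3(BJ)/def2-SVP), the barrier in electronic energy above the complex of the two partners in the gas phase reads 15.3 kcal/mol at B3LYP-D3(BJ)/def2-SVP, 19.1 kcal/mol at M06-2X/6-311+G(d,p), 14.9 kcal/mol at PBE0-D3(BJ)/def2-SVP, 18.5 kcal/mol at ωB97X-D/def2-SVP and 18.4 kcal/mol at ωB97M-V/def2-TZVP. The blind forecast of 15.0 kcal/mol for the barrier in electronic energy above the complex of the two partners at ωB97M-V/def2-TZVP//B3LYP-D3(BJ)/def2-SVP in the gas phase turned out 3.4 kcal/mol too low.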